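Notes to self on the fragmentation of `CC(=O)/C=C\O`, written with labels as `O=[C:9](/[CH:3]=[CH:1]\[OH:2])[CH3:6]`. Start with what sits where. C9 is the ketone carbon. On one side it carries the methyl carbon C6, which holds H6; on the other side it is bonded to the alkene carbon C3. C3 is double-bonded to C1, and C1 bears the hydroxyl oxygen O2. The chain C6, C9, C3, C1, O2 therefore has a hydrogen at one end and an oxygen at the other.

The products are `[CH2:6]=[C:9]=O`, `[CH:1]#[CH:3]` and `[OH2:2]`. Reading the bonds off the drawings: C6-H6 breaks, O2-H6 forms, C9-C3 breaks and C1-O2 breaks. C6-C9 rises to a double bond, which gives the ketene. The alkene carbons end up as the alkyne. O2 leaves with its own hydrogen plus H6 as water. At the saddle point the reacting atoms H6, C6, C9, C3, C1 and O2 form a ring of six atoms.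

All geometries, the saddle point and the minima on both sides of it, come from B3LYP-D3(BJ)/def2-SVP in the gas phase; every other level is a single point on those geometries.

Open questions for myself. How high is the barrier for this step? How far does the value differ from one level to another? What does the reaction energy come to at each of them?

Convention for the energies: what follows is electronic energy at B3LYP-D3(BJ)/def2-SVP in the gas phase wherever nothing else is named, with each barrier counted from the minimum at the reactant end of the path.

Barriers come next, and on the geometries optimised at B3LYP-D3(BJ)/def2-SVP, the saddle point's and those of the minima on both sides, the barrier in electronic energy above the minimum at the reactant end of the path in the gas phase comes to 95.3 kcal/mol at B3LYP-D3(BJ)/def2-SVP, 95.8 kcal/mol at B3LYP/def2-SVP, 96.3 kcal/mol at M06-2X/def2-TZVP and 94.9 kcal/mol at ωB97M-V/def2-TZVP.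

Reaction energies, in the same order of levels. The geometry's own level yields a reaction energy in electronic energy between the minima at the two ends of the path at B3LYP-D3(BJ)/def2-SVP in the gas phase that comes to 64.3 kcal/mol. The second entry is a reaction energy in electronic energy between the minima at the two ends of the path at B3LYP/def2-SVP//B3LYP-D3(BJ)/def2-SVP in the gas phase that comes to 62.5 kcal/mol. Next stands a reaction energy in electronic energy between the minima at the two ends of the path at M06-2X/def2-TZVP//B3LYP-D3(BJ)/def2-SVP in the gas phase that comes to 56.4 kcal/mol. The fourth entry is a reaction energy in electronic energy between the minima at the two ends of the path at ωB97M-V/def2-TZVP//B3LYP-D3(BJ)/def2-SVP in the gas phase that comes to 56.9 kcal/mol.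

Now the shifts of the barrier against the geometry's own level. Set against B3LYP-D3(BJ)/def2-SVP, B3LYP/def2-SVP//B3LYP-D3(BJ)/def2-SVP moves the barrier, counted from the minimum at the reactant end of the path, by 0.5 kcal/mol, which counts as about the same, both in electronic energy in the gas phase. Set against B3LYP-D3(BJ)/def2-SVP, ωB97M-V/def2-TZVP//B3LYP-D3(BJ)/def2-SVP moves the barrier, counted from the minimum at the reactant end of the path, by 0.4 kcal/mol, which counts as about the same, both in electronic energy in the gas phase.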